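`CC(C)c1cccc[n:6]1.C#C[CH2:3][Br:9]`

I start with what is drawn. One partner is an azine, a six-membered ring. Its ring nitrogen is N6, and the ring carbon next to N6 carries an isopropyl group. Nothing else sits on that ring. The other partner is small. C3 is a methylene group. It bears Br9 on one side and a terminal alkyne on the other. Here is the step as drawn: `CC(C)c1cccc[n:6]1.C#C[CH2:3][Br:9]>>C#C[CH2:3][n+:6]1ccccc1C(C)C.[Br-:9]`. N6-C3 forms. C3-Br9 breaks. In the drawn product N6 carries a formal positive charge, and Br9 stands alone as bromide. Those are the two bonds I have to follow.

The step drawn here, read from left to right, is a Menshutkin-type alkylation of an azine at nitrogen by an alkyl halide.

Now the expectations from the structures. The forecaster reasoned that the triple bond next to C3 would make that carbon a good target for N6. It reasoned that the isopropyl group next to N6 would get in the way of the incoming carbon. The forecaster expected that group to push the barrier up. The forecaster thought that bromide should leave readily. The forecaster pictured both bond changes as strongly coupled through a single transition state with no intermediate. It reasoned that C3-Br9 would change before N6-C3. The forecaster expected that transition state to be central.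

Time to test all this. I fix the terms once. Energies are given in electronic energy at B3LYP-D3(BJ)/ma-def2-SVP (with p functions on hydrogen) in a conductor-like polarizable continuum model of acetonitrile, unless something else is named, and a barrier is counted from the complex of the two partners; the geometries were optimised in that medium too. Bond orders are Wiberg bond orders in the IAO basis and charges are IAO charges.

I go onto the path and watch N6-C3 and C3-Br9. At 5% of the stretch of the path in which the bonds change the electronic energy at B3LYP-D3(BJ)/ma-def2-SVP (with p functions on hydrogen) in a conductor-like polarizable continuum model of acetonitrile is 6.2 kcal/mol above the complex of the two partners, with N6-C3 at 2.61 Å (bond order 0.05), C3-Br9 at 2.12 Å (0.84).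

Where does the transition state lie? The transition state lies at 43% of the stretch of the path in which the bonds change.

I stay on N6-C3 and C3-Br9 and read them there. At 43% of the stretch of the path in which the bonds change the electronic energy at B3LYP-D3(BJ)/ma-def2-SVP (with p functions on hydrogen) in a conductor-like polarizable continuum model of acetonitrile is 13.1 kcal/mol above the complex of the two partners, with N6-C3 at 2.24 Å (bond order 0.28), C3-Br9 at 2.49 Å (0.47). The point at 43% of that stretch is not the path's end: its energy stands 33.7 kcal/mol above the minimum at the product end of the path. The calculation gives a -20.6 kcal/mol reaction energy in electronic energy between the minima at the two ends of the path at B3LYP-D3(BJ)/ma-def2-SVP (with p functions on hydrogen) in a conductor-like polarizable continuum model of acetonitrile.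

How high is the climb? The calculation finds a barrier in electronic energy above the complex of the two partners at ωB97M-V/def2-TZVP//B3LYP-D3(BJ)/ma-def2-SVP (with p functions on hydrogen) in a conductor-like polarizable continuum model of acetonitrile that comes to 20.1 kcal/mol. Beside it stands a barrier in electronic energy above the complex of the two partners at B3LYP-D3(BJ)/ma-def2-SVP (with p functions on hydrogen) in a conductor-like polarizable continuum model of acetonitrile that comes to 13.1 kcal/mol. The blind forecast of 24.0 kcal/mol for the barrier in electronic energy above the complex of the two partners at B3LYP-D3(BJ)/ma-def2-SVP (with p functions on hydrogen) in a conductor-like polarizable continuum model of acetonitrile lies 10.9 kcal/mol over the calculated value.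

On position, the blind forecast that the transition state would be central does not hold: judged by how far the bond changes have come, the transition state is early.

I take each bond on its own now. C3-Br9 reaches half of its change at 42% of the stretch of the path in which the bonds change. N6-C3 reaches half of its change at 60% of that stretch. For the sequence, the blind forecast that C3-Br9 would change before N6-C3 along the path has the numbers leaning in its favour: they put C3-Br9 ahead, though not by enough on every measure for a firm call.

The forecast that the path would run in one stage holds: the path runs in one stage.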